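The benzyl member: `c1ccc(C[S@:5]([S:3][CH3:1])=[O:8])cc1>>[CH2:1]=[S:3].c1ccc(C[S:5][OH:8])cc1`. The 4-bromophenyl member: `Brc1ccc([S@:5]([S:3][CH3:1])=[O:8])cc1>>[CH2:1]=[S:3].Brc1ccc([S:5][OH:8])cc1`.

One class holds both reactions shown: taken from left to right as drawn, either one is a syn elimination of a thiosulfinate over five centres, giving a thiocarbonyl compound and a sulfenic acid.

The single change between the two: the group on S5 is benzyl in the benzyl member and 4-bromophenyl in the 4-bromophenyl member. Left-hand side, in each member: one molecule, a thiosulfinate. S5 carries that group, a double bond to O8 and a single bond to S3; S3 carries the methyl carbon C1, and H1 is one of the hydrogens on C1. Right-hand side, in each member: two molecules. One is the thiocarbonyl compound of C1 and S3, the same molecule for both members. The other is the sulfenic acid, with S5 bonded to O8 and O8 bonded to the former H1. New on the right is the H1-O8 bond. Gone are the C1-H1 bond and the S3-S5 bond. As drawn, C1-S3 rises to a double bond and S5-O8 drops to a single bond. On each side the changed group sits directly on S5, an atom whose bonds change. In the benzyl member its methylene carbon is the atom on S5, and the phenyl ring is bonded to that carbon. In the 4-bromophenyl member a ring carbon is bonded straight to S5, and bromine stands at the para position of the ring.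

Reactants and products keep the structures optimised at B3LYP-D3(BJ)/def2-SVP, at whichever level their energy is computed; a reaction energy is, for both members, the difference between the separate, relaxed molecules of the two sides, left-hand side subtracted from right-hand side; gas phase and electronic energy are common to the four reaction energies; a difference of 1.0 kcal/mol or less is too close to call; above that, the lower reaction energy is the more negative or less positive one.

The benzyl member's reaction energy at B3LYP/def2-SVP amounts to 15.3 kcal/mol, the 4-bromophenyl member's to 13.8 kcal/mol: the 4-bromophenyl member is lower in reaction energy by 1.5 kcal/mol.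

The benzyl member has a reaction energy of 23.9 kcal/mol at B3LYP-D3(BJ)/def2-SVP, the 4-bromophenyl member one of 20.7 kcal/mol; the 4-bromophenyl member's reaction energy is the lower of the two, by 3.2 kcal/mol.

On paper, the 4-bromophenyl member's reaction forwards and the benzyl member's backwards add up to an exchange, whose energy is the 4-bromophenyl member's reaction energy less the benzyl member's.

Putting B3LYP-D3(BJ)/def2-SVP in place of B3LYP/def2-SVP shifts the benzyl member's reaction energy by +8.6 kcal/mol and the 4-bromophenyl member's by +6.9 kcal/mol; the difference reads -1.5 kcal/mol at B3LYP/def2-SVP and -3.2 kcal/mol at B3LYP-D3(BJ)/def2-SVP and so changes by 1.7 kcal/mol.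

For this class the count runs over 64 pairs, which draw on 51 reactions: this change of level shifts a reaction energy by 6.9 kcal/mol and the difference within a pair by 0.6 kcal/mol, median sizes; in eight pairs out of ten the difference changes by at most 1.0 kcal/mol; a lower member is named at B3LYP/def2-SVP in 53 pairs; at B3LYP-D3(BJ)/def2-SVP that member stays lower in 49, gives way in none, and the call is too close in 4; this pair is part of that count.

For a pair of the class that was not counted, the difference at B3LYP/def2-SVP serves as the estimate at B3LYP-D3(BJ)/def2-SVP, to within 1.0 kcal/mol eight times out of ten; the ranking is kept in 49 of 53 ranked pairs; for a single reaction energy the median shift is 6.9 kcal/mol, two times the difference's 0.6 kcal/mol or more; whether either level is right in itself, these counts do not say.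

In this pair the difference changes by 1.7 kcal/mol, outside the rule's 1.0 kcal/mol; and the 4-bromophenyl member keeps the lower reaction energy from B3LYP/def2-SVP to B3LYP-D3(BJ)/def2-SVP.

How often such an estimate holds was counted on some computed cases of the class; for further cases it may hold less often.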